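What is the barrier of the step `C1CCC([C:7](=[O:6])[CH2:1][SiH3:5])C1>>C1CCC([C:7]([O:6][SiH3:5])=[CH2:1])C1`, and what does its transition state look like?

The forecaster could see the structures, the bonds that change, the level, the medium and what was asked; it could see no number of the calculation. The step drawn here, read from left to right, is a 1,3-shift of a silyl group from carbon to oxygen. In the reactant `[O:6]=[C:7]([CH2:1][SiH3:5])C1CCCC1` the silyl group is bonded to C1, a methylene carbon joined to the carbonyl carbon C7, and C7 also carries the cyclopentyl ring. In the product `[CH2:1]=[C:7]([O:6][SiH3:5])C1CCCC1` the silyl group is bonded to O6, and C1 is a methylene end of a carbon-carbon double bond. Between the two drawings, Si5-C1 breaks, Si5-O6 forms, C7-O6 drops to a single bond and C1-C7 rises to a double bond. The silyl group thus passes from one end of the chain of C1, C7 and O6 to the other. The cyclopentyl ring is a five-membered carbon ring, and none of its bonds stands among those that change.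

The forecaster pictured the silicon partially bonded to both C1 and O6 and holding its three hydrogens. It expected this bridged arrangement to force both partial bonds to be long. The forecaster reasoned that the silicon-carbon bond would be stretched by the shift. It reasoned that the small oxygen atom would already draw the silicon toward O6, and it expected the new silicon-oxygen bond to be stretched by a smaller fraction of its final value. The forecaster reasoned that the hydrogens on silicon would offer no resistance, and that the cyclopentyl group on C7 would stand aside as a spectator. It expected the barrier to depend mainly on the cost of the bridged arrangement and on the partial loss of the silicon-carbon bond. The forecaster mistakenly reasoned that exchanging a silicon-carbon bond for a much stronger silicon-oxygen bond would push the energetics slightly toward the reactant side (that exchange in itself favours the product); it judged that the transition state would nonetheless be central in its bond lengths.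

Now the calculated path. The path runs in one stage. What happens to the bond that breaks? The calculation starts from Si5-C1 measuring 1.90 Å at the reactant end of the path. The optimised structure then has Si5-C1 measuring 2.25 Å at the transition state. The forecast of 2.25 Å for Si5-C1 was exactly right, which counts as a hit.

The bond that forms comes next. On the oxygen side the computed saddle structure has Si5-O6 measuring 1.92 Å. The forecast of 1.95 Å for Si5-O6 was 0.03 Å too long, which counts as a hit. The path ends with Si5-O6 measuring 1.68 Å at the product end of the path.

How far have the bonds come at the saddle point? By bond order is meant the Wiberg bond order in the IAO basis, by charge the IAO charge, at B3LYP-D3(BJ)/def2-SVP. For the two bonds that carry the silyl group the calculation finds a bond order of 0.46 for Si5-O6 at the transition state and a bond order of 0.42 for Si5-C1. The backbone of the migration shows a bond order of 1.35 for C1-C7 and a bond order of 1.37 for C7-O6. Expressed as progress, Si5-O6 has made 57% of its change in bond order, and Si5-C1 has made 54% of its change in bond order. The two forming and breaking bonds have made 55% of their change in bond order on average, with a synchronicity of 0.97 at the transition state. As to its place along the path, the blind forecast that the transition state would be central holds: the transition state is central.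

What do the atoms of the migrating link carry? The reactant end has Si5 with a charge of 0.64 e at the reactant end of the path, C1 with a charge of -0.57 e and O6 with a charge of -0.41 e. The saddle structure has Si5 with a charge of 0.76 e at the transition state, C1 with a charge of -0.54 e and O6 with a charge of -0.50 e.

That leaves the energy of the step, which the question asked about. What follows is free energy (low modes after Grimme, 1 atm) at PBE0-D3(BJ)/def2-SVP on geometries from B3LYP-D3(BJ)/def2-SVP in the gas phase, with each barrier counted from the minimum at the reactant end of the path, wherever nothing else is named. The step has a reaction energy of -1.9 kcal/mol between the minima at the two ends of the path, in free energy (low modes after Grimme, 1 atm) at PBE0-D3(BJ)/def2-SVP//B3LYP-D3(BJ)/def2-SVP in the gas phase. The climb comes out as a barrier of 29.8 kcal/mol above the minimum at the reactant end of the path, in free energy (low modes after Grimme, 1 atm) at PBE0-D3(BJ)/def2-SVP//B3LYP-D3(BJ)/def2-SVP in the gas phase. The blind forecast of 28.0 kcal/mol for the barrier in free energy (low modes after Grimme, 1 atm) above the minimum at the reactant end of the path at PBE0-D3(BJ)/def2-SVP//B3LYP-D3(BJ)/def2-SVP in the gas phase was 1.8 kcal/mol too low, which counts as a hit.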